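How high is the barrier to turning the amide in this molecule? Start with the drawing. `C1(C)(CCC(c2c1[n:9][c:6]([C:8](=[O:5])[NH:3][c:7]1c(ccc(c1)C(OC)=O)[O:1]C)[cH:4]n2)(C)C)C` The motion is a rotation about the carbon-nitrogen bond of an N-aryl amide. The atoms to watch are C8 and N3, joined in the middle of the structure. C8 carries O5 and, through C6, a pyrazine ring; that ring holds N9 beside C6 and is fused to a saturated carbon ring whose two carbons next to the fusion each bear a pair of methyl groups. N3 carries H3 and, through C7, a benzene ring; O1 of a methoxy group sits on the ring carbon beside C7, and a methyl ester sits further round that ring. A neural network potential named OrbMol v2 gave the coordinates and energies.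

The drawing leaves several things open. Which group faces O5 at each end? Does C8-N3 stretch at the top of the path? Does N3 keep its bonds in one plane? Does H3 leave N9 for O1? Do the two rings turn as well?

First, the sides of the amide. C7 and H3 trade places: C7 is on the side of O5 before the turn, H3 after the turn. The torsion angle O5-C8-N3-H3 is about -175° before the turn, 74° in the transition state and about 10° after the turn. The dihedral angle O5-C8-N3-C7 goes from about 0° through -62° in the transition structure to about -170°. At the saddle point both groups on N3 lean toward O5, one on each face of the carbonyl plane.

Now the bonds around C8, and then N3 itself. Before the turn C8-N3 is 1.36 Å, at the saddle point 1.43 Å, after the turn 1.37 Å. Before the turn C8-O5 is 1.21 Å, at the saddle point 1.20 Å, after the turn 1.22 Å. C8-C6 is 1.51 Å before the turn, 1.50 Å in the transition state and 1.50 Å after the turn. The angle sum at N3 goes from 360° before the turn to about 345° in the transition structure and to 360° after the turn.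

Next, the hydrogen and its neighbours. The distance H3···N9 goes from 2.2 Å through 3.4 Å at the saddle to 3.8 Å. At the transition state H3···O1 comes to 2.2 Å; it is 3.5 Å before the turn and 2.4 Å after the turn. OrbMol v2 was fitted to ωB97M-V/def2-TZVPD.

Then the rings on either side. A turn about C7-N3 comes with the motion. C8-C6 turns as well on the way. The tilt about C8-C6, counted from flat, goes from about 0° before the turn to about 15° at the transition state and to about 35° after the turn.

Now the energies. Energies are gas-phase electronic energy, counted from the starting minimum. The path climbs to a saddle point 17.1 kcal/mol above the start. A single initial conformer lies behind the barrier. The end lies 1.7 kcal/mol above the start. That leaves 15.4 kcal/mol for the reverse step. Only one of the two ways over the top was computed.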